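`C[C:4](/[CH:3]=[C:2](/C(F)F)[CH:1]=[CH2:7])=[C:9]=O`

Groups first, straight from the drawing: a methyl group on C4, right next to the ketene carbon C9, a difluoromethyl group on C2, and at the chain end a methylene carbon, C7, bearing two hydrogens: `C[C:4](/[CH:3]=[C:2](/C(F)F)[CH:1]=[CH2:7])=[C:9]=O>>C[C:4]1=[CH:3][C:2](C(F)F)=[CH:1][CH2:7][C:9]1=O`. The step drawn here, read from left to right, is a six-electron ring closure of a dienylketene to a cyclohexa-2,4-dienone. C9 carries the oxygen and is double-bonded to C4. C4 has a single bond to C3, C3 a double bond to C2, C2 a single bond to C1, and C1 a double bond to C7; C3 and C1 bear one hydrogen each. The new bond is C9-C7, joining the ketene carbon to the methylene end. That closes a six-membered carbon ring: C9, C4, C3, C2, C1, C7. C9-C4 drops to a single bond, and so do C3-C2 and C1-C7, while C4-C3 and C2-C1 each rise to a double bond. New in the product: C9 is a ring ketone carbon bonded to C4 and C7, and C7 is a ring methylene carbon between C1 and C9. Electronic energies in the gas phase, barriers from the reactant at its lowest located minimum; both levels on geometries from B3LYP-D3(BJ)/def2-SVP. 10.8 kcal/mol at B3LYP/def2-SVP, 9.7 kcal/mol at B3LYP-D3(BJ)/def2-SVP: this step's barrier moves by -1.1 kcal/mol between the two. That move has a median of -2.0 kcal/mol in its class (115 steps computed alike) and runs from -3.6 kcal/mol to -1.0 kcal/mol in eight of ten: this step lies inside that span. An estimate for a next step of the class computed alike: its barrier at B3LYP/def2-SVP and the class's median on top, 1.6 kcal/mol either way, for the barrier at B3LYP-D3(BJ)/def2-SVP; eight of ten or more of the counted steps bear that out. Left as it stands, this step's 10.8 kcal/mol at B3LYP/def2-SVP lies 1.1 kcal/mol from its barrier at B3LYP-D3(BJ)/def2-SVP; with the median added the sum reads 8.8 kcal/mol and misses by 0.9 kcal/mol: within the allowance. The 115 steps counted include this step.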